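`[CH:2]#[N+:1][CH2-:5].C[C:6](CC#N)=[CH2:7]`

Bonds to make: C2-C6 and C5-C7, in `[CH:2]#[N+:1][CH2-:5].C[C:6](CC#N)=[CH2:7]>>C[C@@:6]1(CC#N)[CH:2]=[N:1][CH2:5][CH2:7]1`. C6-C7 drops to a single bond, and N1-C2 drops from a triple to a double bond. No bond has to break outright.

Reading the partners off the drawing: in the left molecule, N1 carries the formal positive charge and is bonded to C2, a carbon with one hydrogen, and to C5, a methylene end carrying the formal negative charge. In the right molecule, C7 is the terminal methylene of the double bond, and C6 bears a methyl group and a cyanomethyl arm. Joining C2 to C6 and C5 to C7 closes a five-membered ring of C2, N1, C5, C7 and C6, and C6 ends up as the ring carbon holding both substituents.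

As drawn, from left to right, this step is a 1,3-dipolar cycloaddition of a nitrile ylide to an alkene.

Open points for later: how high is the barrier of this step, what do other levels give for this one saddle point, and how far do those numbers lie from the value at the level of the geometry?

The saddle point and the minima on both sides were optimised at B3LYP-D3(BJ)/def2-SVP, and the other two levels here are single points on those structures. The level is B3LYP-D3(BJ)/def2-SVP in the gas phase, the energies are given in electronic energy and a barrier is counted from the separated molecules, unless something else is named.

The step carries a 4.5 kcal/mol barrier at B3LYP-D3(BJ)/def2-SVP in the gas phase, in electronic energy, above the separated molecules. Taking the single points in turn, the calculation comes to an 11.5 kcal/mol barrier at B3LYP/def2-SVP//B3LYP-D3(BJ)/def2-SVP in the gas phase, in electronic energy, above the separated molecules. The other single point, with a functional and a basis set of its own, gives an 8.7 kcal/mol barrier at ωB97X-D/def2-TZVP//B3LYP-D3(BJ)/def2-SVP in the gas phase, in electronic energy, above the separated molecules.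

Now the other end of the path, the ring product against the two starting molecules. Here the step has a -68.8 kcal/mol reaction energy at B3LYP-D3(BJ)/def2-SVP in the gas phase, in electronic energy, between the separate, relaxed molecules of the two sides. The first single point comes to a -62.1 kcal/mol reaction energy at B3LYP/def2-SVP//B3LYP-D3(BJ)/def2-SVP in the gas phase, in electronic energy, between the separate, relaxed molecules of the two sides. The second one stands at a -73.6 kcal/mol reaction energy at ωB97X-D/def2-TZVP//B3LYP-D3(BJ)/def2-SVP in the gas phase, in electronic energy, between the separate, relaxed molecules of the two sides.

Back to the barrier, and to the differences from the level of the geometry, in the same order. In electronic energy in the gas phase, the change from B3LYP-D3(BJ)/def2-SVP to B3LYP/def2-SVP//B3LYP-D3(BJ)/def2-SVP raises the barrier, counted from the separated molecules, by 7.0 kcal/mol. For the other single point, in electronic energy in the gas phase, the change from B3LYP-D3(BJ)/def2-SVP to ωB97X-D/def2-TZVP//B3LYP-D3(BJ)/def2-SVP raises the barrier, counted from the separated molecules, by 4.2 kcal/mol.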